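`CC(C)[C:9]#[N+:5][O-:7].C/[CH:4]=[CH:8]/Cl>>CC(C)[C:9]1=[N:5][O:7][C@@H:8](Cl)[C@@H:4]1C`

`CC(C)[C:9]#[N+:5][O-:7].C/[CH:4]=[CH:8]/C=O>>CC(C)[C:9]1=[N:5][O:7][C@@H:8](C=O)[C@@H:4]1C`

As drawn, from left to right, either reaction is a 1,3-dipolar cycloaddition of a nitrile oxide to an alkene.

The nitrile oxide is the same in the chloro member and the formyl member: an isopropyl group on C9, C9 triple-bonded to a positively charged N5, and N5 singly bonded to a negatively charged O7. The alkene is built the same way in both up to one group: C4 carries a methyl group and a hydrogen, C8 carries a hydrogen, and the C4-C8 double bond is drawn trans. In both reactions two bonds form, C9-C4 and O7-C8, and no bond breaks. C4-C8 drops to a single bond, and C9-N5 drops to a double bond. The one group that differs stands on C8. In the chloro member it is a chlorine atom, and in the formyl member it is a formyl group. Either way it sits directly on an atom that takes a new bond. Each product is a five-membered ring of C9, N5, O7, C8 and C4, with C9 and N5 joined by the double bond and every group kept on its atom.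

A gap is called only where it is larger than 1.0 kcal/mol; both members' barriers are counted from the separated molecules; one set of geometries, from B3LYP-D3(BJ)/def2-SVP, serves both levels; all barriers here are electronic energies in the gas phase.

The chloro member comes to a barrier of 18.3 kcal/mol at M06-2X/def2-TZVP, the formyl member to one of 15.6 kcal/mol; the gap is 2.7 kcal/mol, and the lower barrier is the formyl member's.

At ωB97M-V/def2-TZVP the barrier is 15.2 kcal/mol for the chloro member and 12.5 kcal/mol for the formyl member, a gap of 2.7 kcal/mol with the formyl member as the lower.

The chloro member's barrier moves by -3.1 kcal/mol from M06-2X/def2-TZVP to ωB97M-V/def2-TZVP, the formyl member's by -3.1 kcal/mol: taken as the formyl member's barrier less the chloro member's, the gap is -2.7 kcal/mol before the change and after, the same to the tenth.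

Among 865 counted pairs that 961 reactions of the class form, the same change of level moves a barrier by 3.1 kcal/mol in the median and a pair's gap by 0.2 kcal/mol, sizes without sign; eight of ten gaps move by 0.6 kcal/mol or less; the order that is called at M06-2X/def2-TZVP, in 479 pairs, stands at ωB97M-V/def2-TZVP in 462, is turned round in none and is too close to call in 17; this pair is among those counted.

For a further pair of this class, the estimate of the gap at ωB97M-V/def2-TZVP is the gap at M06-2X/def2-TZVP, to within 0.6 kcal/mol in eight cases of ten; against a gap's 0.2 kcal/mol, a barrier's own median move is 3.1 kcal/mol: twice as much or more; these numbers are on the change of level alone, not on how true either level is.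

Worked on this pair: a move of 0.0 kcal/mol, within the allowance of 0.6 kcal/mol; the formyl member has the lower barrier at M06-2X/def2-TZVP and at ωB97M-V/def2-TZVP alike: the order holds.

How often such an estimate holds was counted on some computed cases of the class; for further cases it may hold less often.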